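Methyl groups stand on both carbons that react in `C/[CH:9]=[N+:7]1\CCC(=O)[N-:4]1.C[CH:6]=[O:1]>>C[C@@H:9]1[N:7]2CCC(=O)[N:4]2[O:1][C@@H:6]1C`. C9 carries its methyl group and one hydrogen and is doubly bonded to the positively charged N7. N4, the negatively charged neighbour of N7, is bonded to a carbonyl carbon. The ring of `C/[CH:9]=[N+:7]1\CCC(=O)[N-:4]1` holds five atoms. In the partner, C6 carries a methyl group and one hydrogen and is doubly bonded to O1. Two bonds form, C9-C6 and N4-O1. C9-N7 drops to a single bond, and C6-O1 drops to a single bond. The drawn product is a bicycle of two five-membered rings. The step drawn here, read from left to right, is a 1,3-dipolar cycloaddition of an azomethine imine to a carbonyl group. This way round is one of two ways in which these two partners could add; calculation alone does not settle which way such partners take in an experiment.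

The saddle point between these ends has the endo shape. How high is its barrier? From which zero is that barrier counted, and what becomes of the number when the kind of energy or the level of theory changes?

Here the level is ωB97M-V/def2-TZVP//B3LYP-D3(BJ)/def2-SVP in the gas phase, energies are told in electronic energy and a barrier is measured from the separated molecules, save where something else is named. On that footing the saddle point presents a 23.1 kcal/mol barrier at ωB97M-V/def2-TZVP//B3LYP-D3(BJ)/def2-SVP in the gas phase, in electronic energy, above the separated molecules.

Now the kinds of energy, beginning from the bare electronic energy. With zero-point energy the same saddle point carries a 25.8 kcal/mol barrier at ωB97M-V/def2-TZVP//B3LYP-D3(BJ)/def2-SVP in the gas phase, in electronic energy with zero-point energy, above the separated molecules. Enthalpy brings a 24.6 kcal/mol barrier at ωB97M-V/def2-TZVP//B3LYP-D3(BJ)/def2-SVP in the gas phase, in enthalpy, above the separated molecules. The free energy appears as a 39.1 kcal/mol barrier at ωB97M-V/def2-TZVP//B3LYP-D3(BJ)/def2-SVP in the gas phase, in free energy (harmonic, 1 atm), above the separated molecules. Treating the low modes after Grimme gives a 39.4 kcal/mol barrier at ωB97M-V/def2-TZVP//B3LYP-D3(BJ)/def2-SVP in the gas phase, in free energy (low modes after Grimme, 1 atm), above the separated molecules. The standard state of a free energy is the reference condition to which each species is referred: a fixed pressure for a gas, a fixed concentration for a dissolved species. A change of standard state produces a 37.2 kcal/mol barrier at ωB97M-V/def2-TZVP//B3LYP-D3(BJ)/def2-SVP in the gas phase, in free energy (harmonic, 1 M), above the separated molecules. The low-mode treatment on that standard state produces a 37.5 kcal/mol barrier at ωB97M-V/def2-TZVP//B3LYP-D3(BJ)/def2-SVP in the gas phase, in free energy (low modes after Grimme, 1 M), above the separated molecules.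

The geometries now stay as they are, and the method of the energy evaluation changes. Level after level on the same structures (the saddle point and the minima on both sides, from B3LYP-D3(BJ)/def2-SVP), the barrier in electronic energy above the separated molecules in the gas phase reads 19.5 kcal/mol at B3LYP-D3(BJ)/def2-SVP, 18.4 kcal/mol at B3LYP-D3(BJ)/6-31G(d), 24.6 kcal/mol at B3LYP-D3(BJ)/def2-TZVP and 23.1 kcal/mol at ωB97M-V/def2-TZVP. Each of the two other basis sets can also be set against the level of the geometries themselves. With B3LYP-D3(BJ)/def2-SVP as the reference, B3LYP-D3(BJ)/6-31G(d)//B3LYP-D3(BJ)/def2-SVP gives a barrier, counted from the separated molecules, that is 1.1 kcal/mol lower, in electronic energy in the gas phase. With B3LYP-D3(BJ)/def2-SVP as the reference, B3LYP-D3(BJ)/def2-TZVP//B3LYP-D3(BJ)/def2-SVP gives a barrier, counted from the separated molecules, that is 5.1 kcal/mol higher, in electronic energy in the gas phase.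

The path runs on from the saddle point to the bicycle. The step has a reaction energy of 25.5 kcal/mol at B3LYP-D3(BJ)/def2-SVP in the gas phase, in electronic energy, between the minima at the two ends of the path. The step also has a reaction energy of 18.7 kcal/mol at ωB97M-V/def2-TZVP//B3LYP-D3(BJ)/def2-SVP in the gas phase, in electronic energy, between the minima at the two ends of the path.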